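In `O=[C:1]=[C:2](F)F.CC(C)(C)[C:9]#[CH:5]>>CC(C)(C)[C:9]1=[CH:5][C:1](=O)[C:2]1(F)F`, the bonds that have to be made are C2-C9 and C1-C5. As drawn, from left to right, this step is a [2+2] cycloaddition of a ketene with an alkyne to a cyclobutenone. The left side holds two molecules. The ketene `O=[C:1]=[C:2](F)F` is a chain of oxygen, C1 and C2 joined by two double bonds, and C2 carries two fluorine atoms. The alkyne `CC(C)(C)[C:9]#[CH:5]` is terminal: a triple bond joins C5, which carries one hydrogen atom, to C9, which carries a tert-butyl group. The right side holds one molecule, `CC(C)(C)[C:9]1=[CH:5][C:1](=O)[C:2]1(F)F`, with a ring of four carbon atoms. The drawing pairs the ends of the two molecules in one particular way. The new bond C2-C9 joins the carbon with the two fluorine atoms to the carbon with the tert-butyl group, and the new bond C1-C5 joins the carbon with the oxygen to the carbon with the hydrogen atom. C2-C1 drops to a single bond. C5-C9, drawn triple in the alkyne, is drawn double in the product, where it is the one carbon-carbon double bond of the ring. C1 is now a ring ketone carbon, and C2, with its two fluorine atoms, stands in the ring between C1 and C9.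
Energies, geometries and harmonic frequencies alike come from B3LYP-D3(BJ)/def2-SVP, gas phase; both reaction energies are differences between the separate, relaxed molecules of the two sides, product side less reactant side; throughout this class two molecules become one; each species counts as an ideal gas at 1 atm, 298.15 K. The correction of this step is +16.6 kcal/mol: its reaction energy is -76.2 kcal/mol in electronic energy and -59.6 kcal/mol in free energy. The entropy term alone comes to +13.5 kcal/mol: the product is one molecule where two moved and turned freely, and that motion is now vibration; zero-point energy and thermal enthalpy make up the other +3.1 kcal/mol of the correction. Leaving the class aside and counting all 22,021 computed steps in which two molecules become one, none larger than 28 non-hydrogen atoms, the corrections have their median at +18.1 kcal/mol; +16.1 kcal/mol to +19.7 kcal/mol holds four in five; so a step of no known class is estimated by its electronic reaction energy plus 18.1 kcal/mol, with 2.0 kcal/mol as the margin. That count is mostly of cycloadditions, though, and a whole class of any kind can lie outside its margin, often at about 15 kcal/mol. Counting this class alone, 76 steps give a median correction of +15.9 kcal/mol, four in five between +15.0 kcal/mol and +17.3 kcal/mol; this step's own correction lies inside that range. The reaction energy in free energy of a further step of this class is estimated by its electronic reaction energy plus 15.9 kcal/mol, the margin being 1.4 kcal/mol (how far that range reaches from its median); the margins told here describe the correction's spread, not the reaction energy's accuracy. This step by the coarser rule: -58.1 kcal/mol, against -59.6 kcal/mol from the calculation, a gap of 1.5 kcal/mol, inside that rule's margin of 2.0 kcal/mol. With the class's median instead, -76.2 kcal/mol plus 15.9 kcal/mol makes -60.3 kcal/mol, 0.7 kcal/mol away from the computed -59.6 kcal/mol, inside the class's margin of 1.4 kcal/mol; of the two the class's rule lands nearer.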